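`[CH:6]#[N+:9][CH2-:2].CN(C)C(=O)[CH:5]=[CH2:3]>>CN(C)C(=O)[C@H:5]1[CH:6]=[N:9][CH2:2][CH2:3]1`

`[CH:6]#[N+:9][CH2-:2].N#CC[CH:5]=[CH2:3]>>N#CC[C@H:5]1[CH:6]=[N:9][CH2:2][CH2:3]1`

The two reactions shown share their class: either one, taken from left to right as drawn, is a 1,3-dipolar cycloaddition of a nitrile ylide to an alkene.

The single change between the two reactions is the group on C5: the dimethylcarbamoyl member carries a dimethylcarbamoyl group there, bound through its carbonyl carbon, and the cyanomethyl member a cyanomethyl group, bound through its methylene carbon. The left-hand side of each reaction holds two separate molecules. One is the nitrile ylide, the same in both members: C6 is triply bonded to N9, N9 bears a formal positive charge, and C2, bonded to N9, bears a formal negative charge. The other is an alkene with its double bond between C5 and C3, where C3 is a terminal methylene carbon and C5 bears the varied group. The right-hand side of each reaction holds one molecule with no formal charges. It contains a five-membered ring with one nitrogen atom. In both members, C6-C5 forms and C2-C3 forms. C5-C3 drops to a single bond, and the carbon-nitrogen triple bond becomes a double bond. The varied group stands directly on C5 on both sides, an atom whose bonds change; on the right-hand side C5 is a ring carbon.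

A difference of 1.0 kcal/mol or less is too close to call; above that, the lower reaction energy is the more negative or less positive one; both reaction energies are defined alike: the difference between the separate, relaxed molecules of the two sides, with the left-hand side subtracted; the reaction energies compared are electronic ones, for the gas phase; at neither level is a structure relaxed again: reactants and products stand as optimised at B3LYP-D3(BJ)/def2-SVP.

At B3LYP/def2-SVP, -64.3 kcal/mol is computed as the reaction energy of the dimethylcarbamoyl member, -65.4 kcal/mol as that of the cyanomethyl member; the difference comes to 1.1 kcal/mol, and the lower value belongs to the cyanomethyl member.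

The dimethylcarbamoyl member has a reaction energy of -70.6 kcal/mol at B3LYP-D3(BJ)/def2-SVP, the cyanomethyl member one of -70.5 kcal/mol; the two differ by 0.1 kcal/mol: too close to call.

Run the cyanomethyl member's reaction forwards and the dimethylcarbamoyl member's backwards, on paper: the energy of that exchange is the cyanomethyl member's reaction energy less the dimethylcarbamoyl member's.

The shifts from B3LYP/def2-SVP to B3LYP-D3(BJ)/def2-SVP are -6.3 kcal/mol (the dimethylcarbamoyl member) and -5.1 kcal/mol (the cyanomethyl member); with its sign, the difference is -1.1 kcal/mol before and +0.1 kcal/mol after the change, 1.2 kcal/mol apart.

For this class the count runs over 328 pairs, which draw on 315 reactions: signs aside, the median is 7.4 kcal/mol for a reaction energy's shift and 0.7 kcal/mol for a difference's change, and 1.3 kcal/mol bounds the change in eight pairs out of ten; a lower member can be named at B3LYP/def2-SVP in 192 pairs: at B3LYP-D3(BJ)/def2-SVP the same member is lower in 170, the other in 2, and the call is too close in 20; this pair was itself counted for the class.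

Given a further pair from this class, take the difference at B3LYP-D3(BJ)/def2-SVP to be its value at B3LYP/def2-SVP: within 1.3 kcal/mol of that value eight times out of ten; the lower member stays the lower in 170 of 192 pairs that can be ranked; one reaction energy alone shifts by 7.4 kcal/mol in the median, at least double the 0.7 kcal/mol of a difference; the counts compare one setting with the other and give no verdict on either level.

In this pair the difference changes by 1.2 kcal/mol, within the rule's 1.3 kcal/mol; and a ranking is possible at B3LYP/def2-SVP (the cyanomethyl member lower) but not at B3LYP-D3(BJ)/def2-SVP.

How often such an estimate holds was counted on some computed cases of the class; for further cases it may hold less often.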